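`F[C:6]([CH:3]=[CH2:5])=[CH2:2].C[C:1]([N+](=O)[O-])=[CH2:4]`

Look at the ring of atoms in which the bonds change. At the saddle point the reacting atoms C1, C2, C6, C3, C5 and C4 form a ring of six, and its shape is exo. Where do these atoms come from? Four belong to the diene `C=CC(=C)F`, written with labels as `F[C:6]([CH:3]=[CH2:5])=[CH2:2]`; here C6 carries the fluorine, and C2 and C5 are the methylene ends. The other two belong to the alkene `C=C(C)[N+](=O)[O-]`, with labels `C[C:1]([N+](=O)[O-])=[CH2:4]`; here C1 carries both the methyl group and the nitro group, and C4 is a methylene end.

Which bonds must change on the way to `C[C@:1]1([N+](=O)[O-])[CH2:4][CH2:5][CH:3]=[C:6](F)[CH2:2]1`? Two bonds form: C5-C4 is a new bond, and C2-C1 is a new bond as well. C3-C6 rises to a double bond. C5-C3 drops to a single bond, C6-C2 drops to a single bond, and C4-C1 drops to a single bond.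

You now have the step before you, and you can put the open questions. How high is the barrier? And what does the number become when the same step is evaluated at the other levels? You need a convention for the energies: the level is B3LYP-D3(BJ)/def2-SVP in the gas phase and the energies are given in electronic energy, unless something else is named; a barrier is counted from the separated molecules.

Start with the level at which the structures were optimised. There the calculation finds a barrier of 11.7 kcal/mol in electronic energy above the separated molecules at B3LYP-D3(BJ)/def2-SVP in the gas phase. What about the energy of the whole step? It comes out as a reaction energy in electronic energy between the separate, relaxed molecules of the two sides at B3LYP-D3(BJ)/def2-SVP in the gas phase that comes to -48.3 kcal/mol.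

Now take the next level by name. You obtain a barrier of 13.9 kcal/mol in electronic energy above the separated molecules at M06-2X/6-31G(d)//B3LYP-D3(BJ)/def2-SVP in the gas phase. As for the shift, going from B3LYP-D3(BJ)/def2-SVP to M06-2X/6-31G(d)//B3LYP-D3(BJ)/def2-SVP, in electronic energy in the gas phase, raises the barrier, counted from the separated molecules, by 2.2 kcal/mol. The step as a whole has a reaction energy in electronic energy between the separate, relaxed molecules of the two sides at M06-2X/6-31G(d)//B3LYP-D3(BJ)/def2-SVP in the gas phase that comes to -53.8 kcal/mol.

One level remains. For the whole step it yields a reaction energy in electronic energy between the separate, relaxed molecules of the two sides at PBE0-D3(BJ)/def2-TZVP//B3LYP-D3(BJ)/def2-SVP in the gas phase that comes to -51.8 kcal/mol. And the height of the saddle point? On the same geometries you arrive at a barrier of 12.8 kcal/mol in electronic energy above the separated molecules at PBE0-D3(BJ)/def2-TZVP//B3LYP-D3(BJ)/def2-SVP in the gas phase.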